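Which bonds change between which atoms in `O=[C:6]1[O:8][CH2:5][C@H:7]1OC(F)(F)F>>O=[C:6]=[O:8].FC(F)(F)O[CH:7]=[CH2:5]`, and what barrier does this step have?

C7 bears the trifluoromethoxy group and one hydrogen, and its neighbours in the ring are the carbonyl carbon C6 and the methylene carbon C5. As drawn, from left to right, this step is a loss of carbon dioxide from a beta-lactone ([2+2] cycloreversion to an alkene).

The reactant `O=[C:6]1[O:8][CH2:5][C@H:7]1OC(F)(F)F` is a beta-lactone with a four-membered ring made of C6, O8, C5 and C7. C6 carries the exocyclic carbonyl oxygen and is joined to the ring oxygen O8, and O8 is joined in turn to C5. C5 bears two hydrogens beside its two ring bonds. C7 is the one stereocentre of the molecule, and the trifluoromethoxy group is joined to it through its oxygen. The three fluorines all stand on the single carbon of that group, and this carbon lies outside the ring.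

Two bonds break. C7-C6 joins the carbonyl carbon to the carbon that bears the trifluoromethoxy group, and C5-O8 joins the methylene carbon to the ring oxygen. These two bonds share no atom, so the ring opens into two fragments. C7-C5 rises to a double bond, and O8-C6 rises to a double bond. The bonds of the trifluoromethoxy group stay as drawn.

New in the products are these two double bonds. In `O=[C:6]=[O:8]`, C6 now bears two doubly bonded oxygens, one of them O8. In `[CH2:5]=[CH:7]OC(F)(F)F`, C7 now bears one hydrogen and the trifluoromethoxy group on the alkene, and C5 is its methylene end.

Counted from the reactant at its lowest located minimum: electronic energies, gas phase, geometries from B3LYP-D3(BJ)/def2-SVP throughout. This step's barrier reads 48.6 kcal/mol at M06-2X/def2-TZVP and 47.6 kcal/mol at ωB97M-V/def2-TZVP, a move by -1.0 kcal/mol. Eight of ten of the 166 steps of its class computed alike show a move between -1.2 kcal/mol and 0.0 kcal/mol, with a median of -0.6 kcal/mol: this step lies inside that span. The barrier at M06-2X/def2-TZVP with the class's median added came within 0.6 kcal/mol of the barrier at ωB97M-V/def2-TZVP in eight of ten or more of these steps: allow for as much on a next step of the class. For this step the sum is 48.0 kcal/mol and the barrier at ωB97M-V/def2-TZVP 47.6 kcal/mol: 0.4 kcal/mol apart, within the allowance.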